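Which groups sit on the reacting atoms of `C=C[N:6]=[N+:8]=[N-:7].CO[C:5](C)=[CH2:4]>>C=C[N:6]1[N:8]=[N:7][CH2:4][C@:5]1(C)OC`? A vinyl group sits on N6, the azide end that meets C5. C5 carries a methoxy group and a methyl group, and C4 is a bare methylene end. N8 stands in the middle of the azide, and N7 is its free end. N6-C5 and N7-C4 form, while N6-N8 and C5-C4 drop to single bonds. The product holds a five-membered ring.

As drawn, from left to right, this step is a 1,3-dipolar cycloaddition of an azide to an alkene.

What might the structures promise? The forecaster reasoned that the methoxy group on C5 would push electron density onto C4. It reasoned that C4 would be the nucleophilic end and that N7 would be the electrophilic end of the azide. The forecaster expected this pairing to narrow the frontier gap. The vinyl group on N6 should lower the accepting level of the azide somewhat. The barrier should then lie moderately below that of an unactivated case. The forecaster reasoned that two new sigma bonds would replace a carbon-carbon pi bond and an azide pi bond. The step should be clearly exothermic but not dramatically so.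

How high does the saddle point stand? The level is ωB97M-V/def2-TZVP//B3LYP-D3(BJ)/def2-SVP in the gas phase, the energies are given in electronic energy and a barrier is counted from the separated molecules, unless something else is named. The calculation finds a barrier of 20.9 kcal/mol above the separated molecules, in electronic energy at ωB97M-V/def2-TZVP//B3LYP-D3(BJ)/def2-SVP in the gas phase. The blind forecast of 16.0 kcal/mol for the barrier in electronic energy above the separated molecules at ωB97M-V/def2-TZVP//B3LYP-D3(BJ)/def2-SVP in the gas phase came out 4.9 kcal/mol too low.

Is there a second place to start counting? The two molecules also form a complex. Counting from there yields a barrier of 25.1 kcal/mol above the complex of the two partners, in electronic energy at ωB97M-V/def2-TZVP//B3LYP-D3(BJ)/def2-SVP in the gas phase.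

How far apart do the two zeros lie on the optimised geometries? Counted from the complex of the two partners the barrier in electronic energy at B3LYP-D3(BJ)/def2-SVP in the gas phase is 5.8 kcal/mol higher than counted from the separated molecules. Keep basis-set superposition in mind: with a double-zeta basis, partners that sit close use each other's basis functions, so the complex and the saddle point both come out a few kcal/mol too low relative to the separated molecules.

What do other methods make of the same structures? On the geometries optimised at B3LYP-D3(BJ)/def2-SVP, the saddle point's and those of the minima on both sides, the barrier in electronic energy above the separated molecules in the gas phase comes to 13.6 kcal/mol at B3LYP-D3(BJ)/def2-SVP, 23.4 kcal/mol at M06-2X/def2-TZVP, 22.3 kcal/mol at ωB97X-D/def2-TZVP and 20.9 kcal/mol at ωB97M-V/def2-TZVP. Set against the starting method, one shift reads as follows in the case of the first alternative: going from B3LYP-D3(BJ)/def2-SVP to M06-2X/def2-TZVP//B3LYP-D3(BJ)/def2-SVP, in electronic energy in the gas phase, raises the barrier, counted from the separated molecules, by 9.8 kcal/mol. The second alternative has its own shift: going from B3LYP-D3(BJ)/def2-SVP to ωB97X-D/def2-TZVP//B3LYP-D3(BJ)/def2-SVP, in electronic energy in the gas phase, raises the barrier, counted from the separated molecules, by 8.7 kcal/mol.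

What does a continuum medium do to the barrier? At B3LYP-D3(BJ)/def2-SVP, in electronic energy, a conductor-like polarizable continuum model of toluene in place of the gas phase moves the barrier, counted from the separated molecules, by 0.2 kcal/mol: the two values count as about the same, and at B3LYP-D3(BJ)/def2-SVP, in electronic energy, a conductor-like polarizable continuum model of acetonitrile in place of the gas phase moves the barrier, counted from the separated molecules, by 0.2 kcal/mol: the two values count as about the same. A second model of each solvent comes next. At B3LYP-D3(BJ)/def2-SVP, in electronic energy, the SMD (solvation model based on density) continuum model of toluene in place of the gas phase lowers the barrier, counted from the separated molecules, by 1.6 kcal/mol. At B3LYP-D3(BJ)/def2-SVP, in electronic energy, the SMD (solvation model based on density) continuum model of acetonitrile in place of the gas phase lowers the barrier, counted from the separated molecules, by 1.7 kcal/mol.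

Where does the step lead? The path has a -21.3 kcal/mol reaction energy between the minima at the two ends of the path, in electronic energy at B3LYP-D3(BJ)/def2-SVP in the gas phase. It also has a -26.5 kcal/mol reaction energy between the minima at the two ends of the path, in electronic energy at ωB97M-V/def2-TZVP//B3LYP-D3(BJ)/def2-SVP in the gas phase. The two sides show a -31.3 kcal/mol reaction energy between the separate, relaxed molecules of the two sides, in electronic energy at ωB97M-V/def2-TZVP//B3LYP-D3(BJ)/def2-SVP in the gas phase. The blind forecast of -28.0 kcal/mol for the reaction energy in electronic energy between the separate, relaxed molecules of the two sides at ωB97M-V/def2-TZVP//B3LYP-D3(BJ)/def2-SVP in the gas phase came out 3.3 kcal/mol too high.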